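Let us read what sits on the reacting atoms in `c1cc[n:2]c(C2CCC2)c1.[CH2:4]1[O:3][O:7]1>>c1cc[n+:2]([O-:3])c(C2CCC2)c1.[CH2:4]=[O:7]`. N2 is the ring nitrogen of the pyridine, and the ring carbon next to N2 carries a cyclobutyl group. The other partner is a three-membered ring of one carbon and two oxygen atoms. O3 and O7 are bonded to each other, and each is bonded to C4, a methylene carbon with two hydrogens. As drawn, from left to right, this step is an oxidation of a pyridine at nitrogen to its N-oxide by a dioxirane. As drawn, N2-O3 forms, O3-O7 breaks and O3-C4 breaks. O7-C4 rises to a double bond in the formaldehyde.

What can we reason from these drawings? From the structures one would expect the lone pair of N2 to attack O3 along the axis of O3-O7. This should be a displacement at oxygen with a carbonyl as the leaving group. The cyclobutyl group next to N2 should make the approach to the lone pair harder, and that should add a bit to the barrier. The forecaster argued that the step trades a weak peroxide bond for a strong carbonyl and a nitrogen-oxygen bond, and it expected an early transition state on that account. The forecaster expected O3-O7 to be clearly stretched while N2-O3 is still long, so the peroxide bond should change earlier. O3-C4 should stay intact at the transition state and should break only afterward as the carbonyl closes. That would make the path a two-stage one through a single transition state.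

Now we walk the path from the reactant end. Unless something else is named, barriers are counted from the complex of the two partners and given in electronic energy, in the gas phase, at B3LYP-D3(BJ)/def2-SVP. The bond orders are of Wiberg's kind, in the IAO basis and the charges are IAO charges. Where on the path is the top of the climb? The transition state is reached at 42% of the stretch of the path in which the bonds change. Let us look at N2-O3, O3-O7 and O3-C4 there. 42% into the stretch of the path in which the bonds change, the electronic energy at B3LYP-D3(BJ)/def2-SVP in the gas phase stands at 14.6 kcal/mol above the complex of the two partners; N2-O3 is 1.79 Å long (bond order 0.50), O3-O7 is 1.94 Å long (0.45), O3-C4 is 1.45 Å long (0.84).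

How high is that point? The calculation gives a 23.6 kcal/mol barrier at ωB97M-V/def2-TZVP//B3LYP-D3(BJ)/def2-SVP in the gas phase, in electronic energy, above the complex of the two partners. On the path itself, we have a 14.6 kcal/mol barrier at B3LYP-D3(BJ)/def2-SVP in the gas phase, in electronic energy, above the complex of the two partners. The blind forecast of 12.0 kcal/mol for the barrier in electronic energy above the complex of the two partners at B3LYP-D3(BJ)/def2-SVP in the gas phase was 2.6 kcal/mol too low.

Now the position of the transition state. The blind forecast that the transition state would be early holds: early or late is judged here by the bond orders: on average the three forming and breaking bonds have come 36% of their way at the transition state (early under 40%, late over 60%), which makes it early; the place on the way, in per cent of the stretch, is a second measure.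

Do the bonds change together or one after the other? Along the path O3-O7 changes before O3-C4. The pair N2-O3 and O3-O7 comes up on the board as well. The blind forecast that O3-O7 would change before N2-O3 along the path has the numbers leaning for it: the bond orders put O3-O7 ahead at the transition state, though the lead is not wide enough on every measure for a firm call. As for the shape of the path, the forecast that the path would run in two stages does not hold: the path runs in one stage.

Then we look at N2-O3 and O3-C4 once more. 97% into the stretch of the path in which the bonds change, the electronic energy at B3LYP-D3(BJ)/def2-SVP in the gas phase stands at 25.6 kcal/mol below the complex of the two partners; N2-O3 is 1.27 Å long (bond order 1.22), O3-O7 is 2.53 Å long (0.05), O3-C4 is 2.07 Å long (0.16). At 97% of that stretch the path is not yet at its end: the energy there lies 10.9 kcal/mol above the minimum at the product end of the path. For the whole step we write down a reaction energy of -36.5 kcal/mol at B3LYP-D3(BJ)/def2-SVP in the gas phase, in electronic energy, between the minima at the two ends of the path. B3LYP-D3(BJ)/def2-SVP puts this step's reaction energy too low: on the same geometries ωB97M-V/def2-TZVP gives -28.7 kcal/mol.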